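Let us put the structures on the board and read them before anything else. The dipole is the nitrile oxide `[O-:2][N+:3]#[C:7]c1ccc(F)cc1`, with a para-fluorophenyl group on C7. One alkyne is `C#CC1CC1`, and in the second reaction we swap it for `C#CC(F)(F)F`. Here is the first reaction as drawn: `Fc1ccc([C:7]#[N+:3][O-:2])cc1.C1CC1[C:6]#[CH:4]>>Fc1ccc(-[c:7]2[n:3][o:2][c:6](C3CC3)[cH:4]2)cc1`. Both reactions close a ring of five atoms through two new bonds, C7-C4 and O2-C6. C4 carries a hydrogen in both alkynes. The group we vary stands on C6, directly on an atom that gains a bond: cyclopropyl in one member, trifluoromethyl in the other. Everything else on the board is identical.

What would one say from these drawings alone? The forecaster reasoned that nitrile oxides respond most strongly to electron-poor partners. It expected the trifluoromethyl group to lower the empty orbital of the alkyne, which should improve the interaction with the filled orbital of the dipole. The forecaster thought the cyclopropyl group would act as a weak donor through its ring bonds and weaken that interaction. The forecaster expected the trifluoromethyl alkyne to have the lower barrier and guessed a size for the gap.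

For the energies, the setting, unless another is named: electronic energy, ωB97M-V/def2-TZVP//B3LYP-D3(BJ)/def2-SVP, the gas phase, with a barrier measured from the separated molecules. The blind forecast that the trifluoromethyl member would have the lower barrier holds: the barrier in electronic energy above the separated molecules at ωB97M-V/def2-TZVP//B3LYP-D3(BJ)/def2-SVP in the gas phase for the trifluoromethyl member, 12.6 kcal/mol, is lower than that for the cyclopropyl member, 14.7 kcal/mol. On the size of the gap, the blind forecast of 3.0 kcal/mol for the gap by which the trifluoromethyl member would lie below the other, both barriers taken in electronic energy above the separated molecules at ωB97M-V/def2-TZVP//B3LYP-D3(BJ)/def2-SVP in the gas phase, came out 0.9 kcal/mol too large, which counts as a hit. In the calculation, the barrier in electronic energy above the separated molecules at ωB97M-V/def2-TZVP//B3LYP-D3(BJ)/def2-SVP in the gas phase of the cyclopropyl member lies 2.1 kcal/mol above that of the trifluoromethyl member. A second look comes from the geometry level alone: the barrier in electronic energy above the separated molecules at B3LYP-D3(BJ)/def2-SVP in the gas phase for the cyclopropyl member, 10.6 kcal/mol, is higher than that for the trifluoromethyl member, 9.0 kcal/mol.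

Now we go to the two transition states. Charges are IAO charges and bond orders are Wiberg bond orders in the IAO basis, at B3LYP-D3(BJ)/def2-SVP. The transition state is early in both members. Our change stands on C6, and the new bond that ends there is O2-C6. Its companion C7-C4 closes at the other alkyne carbon. How far has each bond come in the two members? The two members are about the same in the share of its change in bond order that C7-C4 has made, the share of its change in bond order that O2-C6 has made and the charge on C7, all at the transition state. At the product end of the step, the reaction energy in electronic energy between the separate, relaxed molecules of the two sides at ωB97M-V/def2-TZVP//B3LYP-D3(BJ)/def2-SVP in the gas phase for the trifluoromethyl member, -86.7 kcal/mol, and that for the cyclopropyl member, -86.7 kcal/mol, are about the same.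

What we have left is the charge on the alkyne carbons and the oxygen, and we begin where the group stands. At C6, the charge on C6 at the transition state of the cyclopropyl member, 0.02 e, is more positive than that at the transition state of the trifluoromethyl member, -0.06 e. Across the forming ring, the charge on O2 at the transition state of the cyclopropyl member, -0.32 e, is more negative than that at the transition state of the trifluoromethyl member, -0.28 e. We finish at the carbon that bears the hydrogen, where the charge on C4 at the transition state of the trifluoromethyl member, -0.19 e, is more positive than that at the transition state of the cyclopropyl member, -0.26 e. Does the charge on C4 go along with the barrier here?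

In this pair the lower barrier in electronic energy above the separated molecules at ωB97M-V/def2-TZVP//B3LYP-D3(BJ)/def2-SVP in the gas phase goes with the less negative charge on C4 at the transition state.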